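Question: in `C[CH2:5][O:3]N.N/[CH:2]=[CH:8]\N>>C[CH2:5][CH:2](N)[CH:8](N)[O:3]N`, which has come furthest at the transition state, the bond between the ethyl methylene carbon and the oxygen of the aminooxy group, or one of the two new bonds to the alkene carbons?

Answer: as drawn, an ethyl group bound through oxygen to an amino group meets a cis alkene with an amino group on each carbon. C5-C2 forms, O3-C8 forms and C5-O3 breaks, and the reacting atoms form a ring of four at the transition state. In the calculation, at the reactant end of the path the two partners lie side by side in one complex.

Reactant end of the path, transition state, product end: in that order, the Wiberg orders (IAO basis, at B3LYP-D3(BJ)/def2-SVP) of the bonds that change: C5-C2 0.00, 0.42, 0.99; O3-C8 0.00, 0.26, 0.91; C5-O3 0.94, 0.40, 0.01; C8-C2 1.77, 1.37, 0.96. Of the bond that ties the ethyl group to oxygen and the two bonds to the alkene carbons, among the bonds that form or break the one furthest along at the transition state is C5-O3, which breaks, at 58% of its change in bond order; the one least far along is O3-C8, which forms, at 29%.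

The IAO charges on the labelled atoms, at B3LYP-D3(BJ)/def2-SVP, in e, again at the reactant end of the path, the transition state and the product end: C5 -0.01, -0.13, -0.23; O3 -0.33, -0.44, -0.33; C8 -0.04, 0.07, 0.18; C2 -0.15, -0.11, 0.01. O3 is the oxygen that sits between the ethyl methylene carbon and the amino nitrogen, and at the transition state O3 is more negative than at the reactant end of the path, by 0.11 e, and than at the product end, by 0.11 e. C5 is the methylene carbon of the ethyl group, bonded to that oxygen in the reactant; among the labelled atoms C5 and O3 have become more negative on the way to the transition state, by 0.12 e and 0.11 e, more than any other. C8 is the alkene carbon, bearing an amino group, to which the oxygen becomes attached; among the labelled atoms C8 has become more positive by 0.11 e on the way to the transition state, more than any other.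

The Wiberg orders of an atom's own changing bonds, summed at the reactant end of the path, then at the transition state, then at the product end: O3 (O3-C8 and C5-O3): 0.94, 0.66, 0.92, with its lowest value at the transition state; C5 (C5-C2 and C5-O3): 0.94, 0.82, 1.00, with its lowest value at the transition state; C8 (O3-C8 and C8-C2): 1.77, 1.63, 1.87, with its lowest value at the transition state. Lowest at the transition state, by 0.10 or more against both ends, in 95, neither lowest nor highest by that much in 5, highest in 0: that is how the sum of the orders of an atom's changing bonds stands in every 100 labelled atoms, in the steps computed for this set as this one was, that have two or more such bonds and are more negative at the transition state than at either end of the path; O3 is among the 95 with the lowest sum at the transition state.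

For the insertion of the alkene carbons between the ethyl carbon and the oxygen, the calculation gives a 75.5 kcal/mol barrier in electronic energy above the separated molecules at ωB97M-V/def2-TZVP//B3LYP-D3(BJ)/def2-SVP in the gas phase.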